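Let's start with the groups, and you can read them straight off the reaction: `COC(=O)[CH:1]=[N+:7]=[N-:5].C[C:6]([N+](=O)[O-])=[CH2:2]>>COC(=O)[C@@H:1]1[N:7]=[N:5][CH2:2][C@@:6]1(C)[N+](=O)[O-]`. In the first molecule, C1 carries one hydrogen and an ester group, and it is bonded to N7, the middle nitrogen of the diazo unit, with N5 at the end of that unit. N7 bears a formal plus charge and N5 a formal minus charge. In the second molecule, C6 carries a methyl group and a nitro group, and its double bond runs to C2, a methylene end with nothing on it but two hydrogens.

What does each molecule bring to the new ring? Count the atoms: the diazo unit brings three, C1, N7 and N5, and the alkene brings two, C6 and C2. Which ends meet? Read the product: C1 is bonded to C6, and N5 is bonded to C2. Two bonds form in the same step, C1-C6 and N5-C2, so a ring of five atoms closes, running C1, N7, N5, C2, C6. The ester group and the nitro group now stand on neighbouring ring atoms, and the methyl group shares C6 with the nitro group.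

What happens to the old bonds? C1-N7 drops to a single bond, and C6-C2 drops to a single bond. What of the formal charges? N7 and N5 carry none in the product, and the only ones left are those of the nitro group. Does anything leave? Nothing does: the product holds every atom of both molecules. C1 and C6 are both stereocentres as drawn, each with four different neighbours.

At the saddle point, the reacting atoms form a ring of five atoms. How high does that saddle point stand?

Energies are electronic, at B3LYP-D3(BJ)/def2-SVP; the barrier is counted from the complex of the two partners; each number in a solvent rests on single points at the gas-phase geometries and is set against the gas phase; 0.5 kcal/mol or less counts as about the same. For this ring closure the calculation finds a barrier of 20.3 kcal/mol in the gas phase. For acetonitrile, the conductor-like model lowers the barrier by 0.3 kcal/mol; SMD lowers it by 0.5 kcal/mol: both count as about the same as in the gas phase. For toluene, the conductor-like model lowers the barrier by 0.2 kcal/mol; SMD lowers it by 0.2 kcal/mol: both count as about the same as in the gas phase. Acetonitrile and toluene leave the barrier about where the other does, 0.1 kcal/mol apart, both in the conductor-like model. Charges are IAO charges. The labelled atoms are, as drawn, C1 and N7 and N5 of the diazo unit and C6 and C2 of the alkene: at them C1-C6 forms, N5-C2 forms, C1-N7 drops to a single bond, C6-C2 drops to a single bond, and N7-N5 is drawn double on both sides of the arrow. At the transition state the labelled atoms bear 0.26 e less charge, signs aside, than at the reactant end of the path. Take 100 steps computed alike whose labelled atoms bear over 0.10 e less charge, signs aside, at the transition state: acetonitrile in the conductor-like model lowers the barrier in 31 of them, leaves it about the same in 36 and raises it in 33; this step is among the 36 with about the same barrier; in SMD acetonitrile leaves this step's barrier about the same.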